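The forecaster thought at once that neither molecule would have many electrons to offer the other. The step in question is `[cH:1]1[cH:4][n:9][n:10][cH:7][n:3]1.C[C:6](C=O)=[CH2:2]>>C[C@@:6]1(C=O)[C@H:4]2[CH:1]=[N:3][C@H:7]([N:10]=[N:9]2)[CH2:2]1`. The step drawn here, read from left to right, is a Diels-Alder reaction of an azine with an alkene. Partner A is `[cH:1]1[cH:4][n:9][n:10][cH:7][n:3]1`, which bears C1, N3, C4, C7, N9 and N10, and partner B is `[CH2:2]=[C:6](C)C=O`, which bears C2 and C6.

Read off the drawing, two bonds form, C4-C6 and C7-C2. C7 stands between N3 and N10 in the ring, and C4 stands between C1 and N9. C2 is the methylene end of the alkene, and C6 carries the methyl group and the aldehyde. In the product, N9-N10 and C1-N3 are drawn as double bonds, C6-C2 has dropped from a double to a single bond, and a new ring bridges C4 and C7 through C6 and C2.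

How high should the barrier be? The forecaster reasoned that three ring nitrogens would deactivate partner A and that the conjugated aldehyde would leave partner B short of electrons as well. The forecaster argued that the orbital interaction between such partners would be weak. The ring would also have to sacrifice part of the stabilisation of its intact form, which should push the barrier up further.

How long should the two new bonds be at the saddle point? The forecaster reasoned, mistakenly, that the nitrogens on both sides would make C7 the most electrophilic carbon of the ring; in this azine that carbon is C1, where nucleophiles usually add. C2 should be open to attack and should bear the larger frontier-orbital coefficient, so C7-C2 was expected to be the shorter of the two. The forecaster thought that C6 would be a poor match for C4, since it would become quaternary with its methyl group and aldehyde, and that C4-C6 would stay considerably longer at the saddle point.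

What should the transition state look like as a whole? The forecaster concluded that one developed bond, one bond barely begun and a ring only partly disrupted would add up to a central transition state.

Now the calculation. Along the path the bonds change in one stage. On the frontier orbitals, the gap from the HOMO of partner A to the LUMO of partner B at B3LYP-D3(BJ)/def2-SVP, 4.9 eV, and the gap from the HOMO of partner B to the LUMO of partner A at B3LYP-D3(BJ)/def2-SVP, 4.8 eV, are about the same.

Then comes the cost of reshaping the partners for the saddle point. For the energies, barriers are counted from the complex of the two partners; unless something else is named they are given in electronic energy, in the gas phase, at ωB97X-D/def2-SVP//B3LYP-D3(BJ)/def2-SVP. The electronic distortion energy of partner B at B3LYP-D3(BJ)/def2-SVP in the gas phase, 12.1 kcal/mol, is smaller than that of partner A, 24.3 kcal/mol. Set against that stands an electronic interaction energy of -19.9 kcal/mol between the two distorted partners at the transition state at B3LYP-D3(BJ)/def2-SVP in the gas phase.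

What remains is the height of the climb. With the saddle point and the minima on both sides kept as optimised at B3LYP-D3(BJ)/def2-SVP, the barrier in electronic energy above the complex of the two partners in the gas phase comes to 23.3 kcal/mol at B3LYP-D3(BJ)/def2-SVP, 23.1 kcal/mol at M06-2X/6-311+G(d,p), 24.3 kcal/mol at M06-2X/def2-TZVP, 26.0 kcal/mol at ωB97X-D/6-311+G(d,p) and 25.3 kcal/mol at ωB97X-D/def2-SVP. The blind forecast of 28.0 kcal/mol for the barrier in electronic energy above the complex of the two partners at ωB97X-D/def2-SVP//B3LYP-D3(BJ)/def2-SVP in the gas phase was 2.7 kcal/mol too high. The step as a whole comes with a -8.8 kcal/mol reaction energy in electronic energy between the minima at the two ends of the path at ωB97X-D/def2-SVP//B3LYP-D3(BJ)/def2-SVP in the gas phase.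

The two new bonds come next. The optimised structure has a C4-C6 distance of 2.27 Å at the transition state. The forecast of 2.48 Å for C4-C6 was 0.21 Å too long. Its other forming bond shows a C7-C2 distance of 2.00 Å. The forecast of 2.05 Å for C7-C2 was 0.05 Å too long, which counts as a hit.

Bond orders take up the remaining question, and by bond order is meant the Wiberg bond order in the IAO basis, at B3LYP-D3(BJ)/def2-SVP. C4-C6 has made 35% of its change in bond order at the transition state, and C7-C2 has made 50% of its change in bond order. On average the two forming bonds stand at 42% of their change in bond order, with a synchronicity of 0.82 at the transition state. Within partner A, the ring holds N9-N10 with a bond order of 1.64 at the transition state and C1-N3 with a bond order of 1.63. Partner B holds C6-C2 with a bond order of 1.39. The blind forecast that the transition state would be central holds: this is a central transition state.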